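`[c:4]1([O-:1])nn(c(c1Cc1ccccc1)C)-c1ncc(CC)cn1.C[CH2:8][Br:5]`

The forecaster judged at first sight that the oxygen anion O1 would be no hard, localized nucleophile. The reaction as drawn is `[c:4]1([O-:1])nn(c(c1Cc1ccccc1)C)-c1ncc(CC)cn1.C[CH2:8][Br:5]>>n1cc(cnc1-n1c(c(Cc2ccccc2)[c:4](n1)[O:1][CH2:8]C)C)CC.[Br-:5]`. The change drawn is an SN2 attack on an alkyl halide by an aryloxide. In the drawing O1 is bonded to C4 of the five-membered pyrazole ring, and C8 of the bromoethane carries Br5. The ring carbon next to C4 bears the benzyl group, the ring carbon beyond it bears a methyl group, and a ring nitrogen bears the pyrimidine ring with its ethyl group. On the product side O1-C8 is a new bond, C8-Br5 is lost, and bromide stands apart as the anion.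

The forecaster reasoned that the charge on O1 would be shared with the ring through C4 and the ring nitrogens. The forecaster argued that the pyrimidine ring would draw further density away. The forecaster concluded that the oxygen would be a considerably weaker nucleophile than a simple alkoxide. The forecaster reasoned that the benzyl group would leave the oxygen open to attack, and that the methyl group on C8 would add some cost. The forecaster guessed a figure for the barrier on these considerations. The forecaster also reasoned that a strong carbon-oxygen bond and a stable bromide would make the step release energy, but that the stabilized nucleophile would reduce the driving force. At the transition state O1-C8 should be longer than in the product, and C8-Br5 should be stretched beyond its usual value.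

Both geometries and energies were obtained with OrbMol v2, which is a neural network potential. Gas-phase electronic energy is meant, measured from the complex of both partners, save where noted. For this step the calculation finds a barrier of 15.8 kcal/mol. The blind guess of 17.0 kcal/mol for the barrier was 1.2 kcal/mol too high. The path was traced from a single starting conformer.

The bonds at the saddle point come next. GFN2-xTB gave the Wiberg bond orders and the charges. The structure carries a bond order of 0.30 for O1-C8 at the transition state and a bond order of 0.51 for C8-Br5. The bond between the ring and the oxygen stands at a bond order of 1.32 for C4-O1. As for the two partners, the substrate has given up charge at the transition state, and the bromoethane has taken up charge at the saddle point.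

The lengths remain, beginning with the new carbon-oxygen bond. The computed structure has an O1-C8 length of 2.06 Å at the saddle point. The guess of 2.00 Å for O1-C8 lay 0.06 Å too short. Beside it stands O1-C8 measuring 1.44 Å at the end of the path. The carbon-bromine bond shows C8-Br5 measuring 1.98 Å at the path's start, and the computed saddle point has C8-Br5 measuring 2.47 Å at the saddle point. The guess of 2.35 Å for C8-Br5 turned out 0.12 Å too short. The potential approximates ωB97M-V/def2-TZVPD.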